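`[CH2:9]=[O+:7][O-:5].CC(=O)OC[CH:2]=[C:6](C)C`

Bonds to sort out by label: C9-C6 and O5-C2 are made, and C9-O7 and C6-C2 give up their double bonds, in `[CH2:9]=[O+:7][O-:5].CC(=O)OC[CH:2]=[C:6](C)C>>CC(=O)OC[C@@H:2]1[O:5][O:7][CH2:9][C:6]1(C)C`. The step drawn here, read from left to right, is a 1,3-dipolar cycloaddition of a carbonyl oxide to an alkene.

Left of the arrow stand two molecules. `[CH2:9]=[O+:7][O-:5]` is the carbonyl oxide, a chain of three atoms: the methylene carbon C9 at one end, double-bonded to O7; O7 in the middle with a formal plus charge; and O5 at the other end with a formal minus charge. `CC(=O)OC[CH:2]=[C:6](C)C` is the alkene, an acetate ester with the double bond C6-C2 at the far end of its alcohol part. C2 carries one hydrogen and the acetoxymethyl group, C6 carries two methyl groups, and C9 carries two hydrogens.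

Right of the arrow stands one neutral molecule, `CC(=O)OC[C@@H:2]1[O:5][O:7][CH2:9][C:6]1(C)C`. Its saturated five-membered ring holds two neighbouring oxygens and three carbons. O5-C2 is a new bond from the terminal oxygen to the alkene carbon with the acetoxymethyl group, and C9-C6 is a new bond from the methylene carbon to the alkene carbon with the two methyl groups. C9-O7 drops to a single bond, and C6-C2 drops to a single bond. The formal charges on O7 and O5 are gone. C2 is a stereocentre in the product, drawn with one configuration, and C6 is a quaternary carbon.

Geometries, harmonic frequencies and energies are all computed at B3LYP-D3(BJ)/def2-SVP in the gas phase; in this class two molecules become one; both reaction energies are taken between the separate, relaxed molecules of the two sides, the reactant side's energy being taken off the product side's. For this step the calculation gives a reaction energy of -65.5 kcal/mol in electronic energy and of -60.3 kcal/mol with zero-point energy: its correction is +5.2 kcal/mol. Joining two molecules into one turns part of their free motion into vibrations; each vibration holds zero-point energy even at absolute zero, and the product side carries more of that energy. Over 22,029 computed steps of every class in which two molecules become one (up to 28 non-hydrogen atoms), +4.5 kcal/mol is the median correction, and from +3.4 kcal/mol to +5.6 kcal/mol lie four in five; where no class is known, add 4.5 kcal/mol to the electronic reaction energy and keep a margin of 1.1 kcal/mol. That margin comes from the classes counted, most of them cycloadditions, and holds less often outside them. For the 241 steps counted in this class alone the correction has a median of +5.1 kcal/mol and spans +4.5 kcal/mol to +5.5 kcal/mol in four cases of five; this step lies inside that range. The finer rule puts the reaction energy with zero-point energy of a further step of the class at its electronic reaction energy plus 5.1 kcal/mol, margin 0.6 kcal/mol (how far that range reaches from its median); such a margin covers the correction alone and says nothing of how accurate either reaction energy is. For this step the coarser estimate is -61.0 kcal/mol, the computed value -60.3 kcal/mol: 0.7 kcal/mol away, inside the coarser rule's margin of 1.1 kcal/mol. By the class's rule the estimate is -65.5 kcal/mol plus 5.1 kcal/mol, or -60.4 kcal/mol: a gap of 0.1 kcal/mol to the computed -60.3 kcal/mol, inside that rule's margin of 0.6 kcal/mol; on this step the class's rule is the closer of the two.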